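What could the forecaster see, and what not? It saw the two drawn structures, the list of bonds that change, and the question. It saw no energy, no distance, no bond order. I start from the same place.

The reactant is `CC(=O)[C@H:8]1C[CH:7]=[CH:5][CH:2]=[CH:4]1`. It is a six-membered ring with an acetyl group. C8 carries that acetyl group and the hydrogen H8. From C8 the chain runs through C4, C2 and C5 to C7. The product is `CC(=O)[C:8]1=[CH:4][CH:2]=[CH:5][CH2:7]C1`. There the former H8 stands on C7. I commit to the bookkeeping now. H8-C8 breaks. H8-C7 forms. C8-C4 rises to a double bond. C2-C5 rises to a double bond. C4-C2 drops to a single bond. C5-C7 drops to a single bond. One hydrogen moves, and the two double bonds move along the chain by one position.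

Now the forecast. The forecaster pictured a hydrogen shift from one end of the diene to the other, with H8 bridging the two carbons. It reasoned that the new double bond at C8 would be conjugated with the carbonyl group, so the product should lie below the reactant. The forecaster thought that the acetyl group could take up some negative character from the carbon frame, which should take something off the barrier. That reasoning led to the barrier it guessed. The forecaster argued that a step running mildly toward lower energy should put H8 closer to C8 than to C7 at the top. Both distances were expected to be stretched beyond a normal bond between carbon and hydrogen. For the look of the top, the forecaster concluded that the transition state would be central.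

That is the forecast. I turn to the calculation, and I begin with geometry. The starting bond is H8-C8 measuring 1.11 Å at the reactant end of the path. At the top of the path I find H8-C8 measuring 1.51 Å at the transition state. On this breaking bond, the forecast of 1.40 Å for H8-C8 was 0.11 Å too short, which counts as a hit. Next the other contact of the hydrogen. The optimised saddle point has H8-C7 measuring 1.54 Å. The forecast of 1.50 Å for H8-C7 was 0.04 Å too short, which counts as a hit. Setting the two side by side, H8-C7 at the transition state, 1.54 Å, and H8-C8, 1.51 Å, are about the same.

How high is the climb? A convention is needed here: energies are given in electronic energy at PBE0-D3(BJ)/def2-SVP//B3LYP-D3(BJ)/def2-SVP in the gas phase, unless something else is named, and a barrier is counted from the minimum at the reactant end of the path. The calculation finds a barrier of 36.6 kcal/mol in electronic energy above the minimum at the reactant end of the path at PBE0-D3(BJ)/def2-SVP//B3LYP-D3(BJ)/def2-SVP in the gas phase. As for that height, the blind forecast of 31.0 kcal/mol for the barrier in electronic energy above the minimum at the reactant end of the path at PBE0-D3(BJ)/def2-SVP//B3LYP-D3(BJ)/def2-SVP in the gas phase was 5.6 kcal/mol too low. The two ends of the path are separated by a reaction energy of -5.3 kcal/mol in electronic energy between the minima at the two ends of the path at PBE0-D3(BJ)/def2-SVP//B3LYP-D3(BJ)/def2-SVP in the gas phase.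

How far have the bonds come at the top? One definition before I look: by bond order is meant the Wiberg bond order in the IAO basis, by charge the IAO charge, at B3LYP-D3(BJ)/def2-SVP. The hydrogen is shared between H8-C8 with a bond order of 0.43 at the transition state and H8-C7 with a bond order of 0.41. Along the carbon chain I read C8-C4 with a bond order of 1.31, C4-C2 with a bond order of 1.50 and C2-C5 with a bond order of 1.40. The chain ends in C5-C7 with a bond order of 1.42. In terms of progress, the two forming and breaking bonds have made 48% of their change in bond order on average. Also, the path runs in one stage. Where the saddle point stands along the path is the remaining question, and the blind forecast that the transition state would be central holds: the transition state is central.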